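The step is `C[S-:3].COC(=O)[CH2:5][Cl:7]>>COC(=O)[CH2:5][S:3]C.[Cl-:7]`. In `C[S-:3]` the sulfur S3 carries a formal negative charge and one methyl group. In `COC(=O)[CH2:5][Cl:7]` the carbon C5 is a methylene group that bears the chlorine Cl7 and stands next to the carbonyl carbon of a methyl ester. The S3-C5 bond forms, the C5-Cl7 bond breaks, and Cl7 leaves as `[Cl-]` beside the thioether `COC(=O)CSC`.

The forecaster reasoned that the neighbouring ester carbonyl would spread out the negative charge gathering at the saddle point. It reasoned that an unbranched methylene carbon should leave the approach opposite the chlorine open, and that a polarizable sulfur anion should pair well with such a carbon. The forecaster thought that a polar medium would stabilise the separate reactants against the more diffuse saddle point, so that some climb should remain. For the reaction energy the forecaster mistakenly judged the new bond to sulfur to be somewhat the stronger of the two, though by bond dissociation energy the bond to chlorine is the stronger. It reasoned that the medium would stabilise chloride better than the thiolate, so that energy should be released.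

A convention is needed at this point: barriers are counted from the separated molecules; the geometries were optimised in that medium too; unless something else is named they are given in electronic energy, in a conductor-like polarizable continuum model of acetonitrile, at ωB97M-V/def2-TZVP//B3LYP-D3(BJ)/ma-def2-SVP (with p functions on hydrogen). With it, the optimised saddle point corresponds to a barrier in electronic energy above the separated molecules at ωB97M-V/def2-TZVP//B3LYP-D3(BJ)/ma-def2-SVP (with p functions on hydrogen) in a conductor-like polarizable continuum model of acetonitrile that comes to 4.5 kcal/mol. On the height of this climb, the blind forecast of 10.0 kcal/mol for the barrier in electronic energy above the separated molecules at ωB97M-V/def2-TZVP//B3LYP-D3(BJ)/ma-def2-SVP (with p functions on hydrogen) in a conductor-like polarizable continuum model of acetonitrile lies 5.5 kcal/mol over the calculated value. Across the whole step the calculation finds a -37.2 kcal/mol reaction energy in electronic energy between the separate, relaxed molecules of the two sides at ωB97M-V/def2-TZVP//B3LYP-D3(BJ)/ma-def2-SVP (with p functions on hydrogen) in a conductor-like polarizable continuum model of acetonitrile. The blind forecast of -25.0 kcal/mol for the reaction energy in electronic energy between the separate, relaxed molecules of the two sides at ωB97M-V/def2-TZVP//B3LYP-D3(BJ)/ma-def2-SVP (with p functions on hydrogen) in a conductor-like polarizable continuum model of acetonitrile lies 12.2 kcal/mol over the calculated value.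

The same saddle point can be quoted in further kinds of energy. As for vibrations at rest, going from electronic energy to electronic energy with zero-point energy at B3LYP-D3(BJ)/ma-def2-SVP (with p functions on hydrogen) in a conductor-like polarizable continuum model of acetonitrile moves the barrier, counted from the separated molecules, by 0.0 kcal/mol, which counts as about the same. With thermal terms included, going from electronic energy to enthalpy at B3LYP-D3(BJ)/ma-def2-SVP (with p functions on hydrogen) in a conductor-like polarizable continuum model of acetonitrile moves the barrier, counted from the separated molecules, by 0.1 kcal/mol, which counts as about the same. In the harmonic treatment the result is a barrier in free energy (harmonic, 1 atm) above the separated molecules at ωB97M-V/def2-TZVP//B3LYP-D3(BJ)/ma-def2-SVP (with p functions on hydrogen) in a conductor-like polarizable continuum model of acetonitrile that comes to 14.3 kcal/mol. The free energy of activation is the difference in free energy between the saddle point and the chosen starting point, and it is the quantity that enters a rate expression. Treating the low modes differently gives a barrier in free energy (low modes after Grimme, 1 atm) above the separated molecules at ωB97M-V/def2-TZVP//B3LYP-D3(BJ)/ma-def2-SVP (with p functions on hydrogen) in a conductor-like polarizable continuum model of acetonitrile that comes to 15.0 kcal/mol. Changing the standard state as well leads to a barrier in free energy (low modes after Grimme, 1 M) above the separated molecules at ωB97M-V/def2-TZVP//B3LYP-D3(BJ)/ma-def2-SVP (with p functions on hydrogen) in a conductor-like polarizable continuum model of acetonitrile that comes to 13.1 kcal/mol.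

The remaining choice is the starting point of the count. The two partners form a complex ahead of the saddle point, and from it the climb is a barrier in electronic energy above the complex of the two partners at ωB97M-V/def2-TZVP//B3LYP-D3(BJ)/ma-def2-SVP (with p functions on hydrogen) in a conductor-like polarizable continuum model of acetonitrile that comes to 7.8 kcal/mol. From that same complex the free-energy counterpart is a barrier in free energy (low modes after Grimme, 1 M) above the complex of the two partners at ωB97M-V/def2-TZVP//B3LYP-D3(BJ)/ma-def2-SVP (with p functions on hydrogen) in a conductor-like polarizable continuum model of acetonitrile that comes to 7.6 kcal/mol. At the level of the geometries, counted from the complex of the two partners the barrier in electronic energy at B3LYP-D3(BJ)/ma-def2-SVP (with p functions on hydrogen) in a conductor-like polarizable continuum model of acetonitrile is 2.8 kcal/mol higher than counted from the separated molecules. Keep basis-set superposition in mind: with a double-zeta basis, partners that sit close use each other's basis functions, so the complex and the saddle point both come out a few kcal/mol too low relative to the separated molecules.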